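`C/[CH:1]=[CH:5]/[CH:7]=[CH2:4].Brc1ccc(C[CH:2]=[O:6])cc1`

Let us start with what stays the same. Both reactions take the same diene, `C/[CH:1]=[CH:5]/[CH:7]=[CH2:4]`, and join it to the carbonyl of an aldehyde, the pair C2 and O6. In both, two bonds form, C4-C2 and C1-O6, and a ring of six atoms closes that holds O6. Reading the drawn structures, C2-O6 drops to a single bond, C7-C5 rises to a double bond, and C4-C7 and C5-C1 each drop to a single bond.

Here are the two reactions as drawn, the 4-bromophenyl member `C/[CH:1]=[CH:5]/[CH:7]=[CH2:4].Brc1ccc(C[CH:2]=[O:6])cc1>>C[C@@H:1]1[CH:5]=[CH:7][CH2:4][C@H:2](Cc2ccc(Br)cc2)[O:6]1` and the dimethylcarbamoyl member `C/[CH:1]=[CH:5]/[CH:7]=[CH2:4].CN(C)C(=O)C[CH:2]=[O:6]>>CN(C)C(=O)C[C@@H:2]1[CH2:4][CH:7]=[CH:5][C@H:1](C)[O:6]1`.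

The one change sits on the aldehyde partner. C2 carries a methylene carbon in both members, and that methylene bears either the 4-bromophenyl ring or the dimethylcarbamoyl group. The methylene gains no bond and loses none, and neither does the group on it. The group stands one carbon away from C2, and C2 is an atom that takes up a new bond.

So we have three questions on the board. What happens to the barrier? How do the new bonds stand at the saddle point of each member? Where does the step end?

The setting, unless another is named: electronic energy, ωB97M-V/def2-TZVP//B3LYP-D3(BJ)/def2-SVP, the gas phase, with a barrier measured from the separated molecules. In the calculation, from the dimethylcarbamoyl member to the 4-bromophenyl member the barrier in electronic energy above the separated molecules at ωB97M-V/def2-TZVP//B3LYP-D3(BJ)/def2-SVP in the gas phase goes down by 1.6 kcal/mol, from 21.5 kcal/mol to 19.9 kcal/mol.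

Now the two saddle points, each endo, with the reacting atoms in a ring of six atoms. By bond order is meant the Wiberg bond order in the IAO basis, at B3LYP-D3(BJ)/def2-SVP. We look at C4-C2, the bond at the carbon next to the methylene, and then at C1-O6, the bond at the other end of the ring. The optimised structures have lengths of 1.99 Å for C4-C2 and 2.10 Å for C1-O6 at the transition state of the dimethylcarbamoyl member, and lengths of 1.97 Å for C4-C2 and 2.13 Å for C1-O6 at the transition state of the 4-bromophenyl member.

Which of the two new bonds has come further in each member? Here at the transition state of the dimethylcarbamoyl member, C4-C2 is further along than C1-O6. Likewise, at the transition state of the 4-bromophenyl member, C1-O6 is less advanced than C4-C2.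

Setting the members side by side, the two members are about the same in the C4-C2 distance, the share of its change in bond order that C4-C2 has made and the share of its change in bond order that C1-O6 has made, all at the transition state. As for the position along the path, the transition state is central in both members.

Where does the step end? Here the reaction energy in electronic energy between the separate, relaxed molecules of the two sides at ωB97M-V/def2-TZVP//B3LYP-D3(BJ)/def2-SVP in the gas phase for the dimethylcarbamoyl member, -29.8 kcal/mol, and that for the 4-bromophenyl member, -30.2 kcal/mol, are about the same.

A second pair of barriers remains for us to read. The barrier in electronic energy above the separated molecules at B3LYP-D3(BJ)/def2-SVP in the gas phase for the 4-bromophenyl member, 13.8 kcal/mol, is lower than that for the dimethylcarbamoyl member, 16.4 kcal/mol.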